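The question is how high the barrier of the step `CC(=O)Oc1cccc([C:3]#[N+:8][S-:6])c1.Cl[C:1]#[CH:4]>>CC(=O)Oc1cccc(-[c:3]2[n:8][s:6][c:1](Cl)[cH:4]2)c1` stands, how long its two new contacts are at the transition state, and where on the path that state lies.

A forecaster had the structures, the bonds that change, the level, the medium and this question in front of it, and it had no number from any calculation. Partner A is `CC(=O)Oc1cccc([C:3]#[N+:8][S-:6])c1`, which bears C3, S6 and N8, and partner B is `[CH:4]#[C:1]Cl`, which bears C1 and C4. In partner A, C3 carries the aryl ring and is triply bonded to N8, and N8 is joined to S6, which carries a formal negative charge beside the positive N8. The aryl ring also bears an ester group, meta to the carbon that carries C3. In partner B, C1 carries the chlorine, C4 carries the hydrogen, and the two are triply bonded. The drawn bonds that form are C3-C4 and S6-C1. The product carries a five-membered ring that holds one sulfur, one nitrogen and three carbons.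

The step drawn here, read from left to right, is a 1,3-dipolar cycloaddition of a nitrile sulfide to an alkyne.

The forecaster reasoned that the new ring should be strongly stabilized, and it inferred a strongly exothermic step. The forecaster concluded that the transition state should be early, on the reactant side of the path, with both new contacts still long. The forecaster argued that C3 would be the tighter electrophile and that a carbon-carbon contact would run short; it expected C3-C4 to be the more advanced of the two. The large sulfur atom and the chlorine on C1 should hold S6-C1 back at a longer distance. The forecaster reasoned that a fragile dipole with a small frontier gap would keep the electronic part of the barrier low. It also reasoned that bringing two separate molecules together would cost considerable entropy, and it expected that cost to show in the free energy barrier. The forecaster judged that the ester group on the aryl ring would change little.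

How high is the step? What follows is free energy (harmonic, 1 atm) at ωB97M-V/def2-TZVP on geometries from B3LYP-D3(BJ)/def2-SVP in the gas phase wherever nothing else is named, with each barrier counted from the separated molecules. On the way to the saddle point both partners deform, and the calculation prices each deformation. The electronic distortion energy of partner A at B3LYP-D3(BJ)/def2-SVP in the gas phase, 12.2 kcal/mol, is larger than that of partner B, 9.2 kcal/mol. Once deformed, the two partners meet with an electronic interaction energy of -13.9 kcal/mol between the two distorted partners at the transition state at B3LYP-D3(BJ)/def2-SVP in the gas phase. The 12.2 kcal/mol of electronic energy to distort partner A, the 9.2 kcal/mol of electronic energy to distort partner B and the electronic interaction energy of -13.9 kcal/mol between them add up to the barrier of 7.5 kcal/mol in electronic energy above the separated molecules at B3LYP-D3(BJ)/def2-SVP in the gas phase. In free energy the calculation arrives at a 23.1 kcal/mol barrier in free energy (harmonic, 1 atm) above the separated molecules at ωB97M-V/def2-TZVP//B3LYP-D3(BJ)/def2-SVP in the gas phase. The blind forecast of 21.0 kcal/mol for the barrier in free energy (harmonic, 1 atm) above the separated molecules at ωB97M-V/def2-TZVP//B3LYP-D3(BJ)/def2-SVP in the gas phase came out 2.1 kcal/mol too low. The full step carries a reaction energy in free energy (harmonic, 1 atm) between the separate, relaxed molecules of the two sides at ωB97M-V/def2-TZVP//B3LYP-D3(BJ)/def2-SVP in the gas phase that comes to -73.8 kcal/mol. On the form of the path, the path has a single stage.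

How long are the two contacts at the saddle point? At the carbon end the optimised structure has C3-C4 measuring 2.31 Å at the transition state. The forecast of 2.20 Å for C3-C4 came out 0.11 Å too short, which counts as a hit. At the sulfur end the same structure has S6-C1 measuring 2.77 Å. The forecast of 2.60 Å for S6-C1 came out 0.17 Å too short. In the finished ring the path arrives at C3-C4 measuring 1.44 Å at the product end of the path and S6-C1 measuring 1.74 Å.

What remains is the look of the transition state, and for that two terms need fixing. By bond order is meant the Wiberg bond order in the IAO basis, by charge the IAO charge, at B3LYP-D3(BJ)/def2-SVP. On charge transfer, partner A has given up 0.07 e of charge at the transition state, and partner B has taken up 0.07 e of charge at the transition state. The atom S6 carries a charge of -0.08 e on S6 at the reactant end of the path and then a charge of 0.04 e on S6 at the transition state. The two drawn triple bonds show a bond order of 2.16 for C3-N8 and a bond order of 2.58 for C4-C1. For the new contacts, the bond order of C3-C4 at the transition state, 0.22, and that of S6-C1, 0.20, are about the same. C3-C4 stands at 18% of its change in bond order at the transition state, and S6-C1 stands at 18% of its change in bond order. At the transition state, C3-C4 and S6-C1 are about equally far along. On average the two forming bonds stand at 18% of their change in bond order at the transition state. The blind forecast that the transition state would be early holds: the saddle point is early.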